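Which bonds have to be made and broken in `FC(F)[C:7]1=[CH:3][CH2:1]C[CH2:9]1>>FC(F)[C:7]1=[CH:9]C[CH:1]=[CH:3]1.[H][H]`? As drawn, from left to right, this step is a loss of dihydrogen from a five-membered ring (a 1,4-elimination across the ring). Start with the new bond: H1-H9 forms. Which bonds are gone? H1-C1 breaks, and C9-H9 breaks. On the left you have one molecule, a five-membered ring with a double bond between C7 and C3 and a difluoromethyl group on C7. On the right you have two molecules: dihydrogen and a five-membered ring with two double bonds. What becomes of the ring bonds? C1-C3 rises to a double bond, C7-C9 rises to a double bond, and C3-C7 drops to a single bond. What sits at the reacting carbons? C1 and C9 each carry a second hydrogen, and the ring methylene stands between them. C1 is bonded to C3, which carries one hydrogen; C9 is bonded to C7, the carbon with the difluoromethyl group. Each reaction energy is taken between the separate, relaxed molecules of the two sides; one set of geometries, optimised at B3LYP-D3(BJ)/def2-SVP, serves both levels; the comparison is of electronic energies in the gas phase. The reaction energy of this step is 32.4 kcal/mol at B3LYP/def2-SVP, 33.9 kcal/mol at B3LYP-D3(BJ)/def2-SVP; that is a shift of +1.5 kcal/mol. Within the class, over 210 counted steps, the median shift is +1.7 kcal/mol, with eight of ten between +1.4 kcal/mol and +2.1 kcal/mol; this step is among those counted and lies inside that span. As to a further step of the class, the reaction energy at B3LYP-D3(BJ)/def2-SVP is estimated as the one at B3LYP/def2-SVP plus 1.7 kcal/mol; the margin is 0.4 kcal/mol, that span's farthest reach from its median; what the margin covers is the shift's spread among the counted steps, not the error of either level. On this step: 32.4 kcal/mol plus 1.7 kcal/mol gives 34.1 kcal/mol; at B3LYP-D3(BJ)/def2-SVP the calculation gives 33.9 kcal/mol, 0.2 kcal/mol away, inside the margin.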